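In `C/[N:6]=[N+:2](\C)[N-:9]C.C1[CH:1]=[CH:4]1>>C[N:6]1[N:2](C)[N:9](C)[C@H:4]2C[C@@H:1]12` the bonds to be made are N6-C1 and N9-C4, and the double bonds to be given up are N6-N2 and C1-C4. The step drawn here, read from left to right, is a 1,3-dipolar cycloaddition of an azimine to an alkene.

The left-hand molecule, `C/[N:6]=[N+:2](\C)[N-:9]C`, is an open chain of three nitrogens, N6, N2 and N9, and each of them carries one methyl group. N6 is joined to N2 by a double bond. N2 holds the formal positive charge, and N9, joined to N2 by a single bond, holds the formal negative charge. Its partner, `[CH:4]1=[CH:1]C1`, is cyclopropene: a ring of three carbons, namely C1, C4 and one methylene carbon that bears no label. C1 and C4 are the two ends of the ring's double bond, and each carries one hydrogen.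

The two ends of the nitrogen chain are the atoms that react, N6 with C1 and N9 with C4. N6-C1 forms and N9-C4 forms in the same step. N6-N2 drops to a single bond, and C1-C4 drops to a single bond. N2-N9 is drawn as a single bond on both sides of the arrow. At the saddle point N6, N2, N9, C4 and C1 form a ring of five atoms, and the transition state is endo.

The product, `C[N:6]1[C@@H:1]2C[C@@H:4]2[N:9](C)[N:2]1C`, has a new ring running through N6, N2, N9, C4 and C1, and that ring shares C1-C4 with the three-membered carbon ring, which stays. The formal charges are gone: each nitrogen now bears three single bonds, and C1 and C4 each bear one nitrogen and one hydrogen.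

The geometries come from B3LYP-D3(BJ)/def2-SVP; the barriers, electronic energies in the gas phase, count from the separated molecules. The barrier of this step: 8.4 kcal/mol at B3LYP-D3(BJ)/def2-SVP; 12.1 kcal/mol at B3LYP-D3(BJ)/def2-TZVP; the move, +3.7 kcal/mol. That move has a median of +6.4 kcal/mol in its class (162 steps computed alike) and runs from +4.5 kcal/mol to +7.8 kcal/mol in eight of ten: this step lies under the lower end of that span. What to allow for on a next step of this class computed alike: 1.9 kcal/mol around the barrier at B3LYP-D3(BJ)/def2-SVP with the class's median added, as in eight of ten or more of these steps. This step's own sum, 14.8 kcal/mol, misses its barrier at B3LYP-D3(BJ)/def2-TZVP by 2.7 kcal/mol: more than the allowance; with nothing added the two barriers lie 3.7 kcal/mol apart; this step is one of the 162 steps counted.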